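Look at the ring of five atoms in which the bonds change, and read it off the reaction as drawn: `c1csc([C:5]#[N+:1][O-:3])c1.NC(=O)[CH:7]=[CH2:2]>>NC(=O)[C@@H:7]1[O:3][N:1]=[C:5](c2cccs2)[CH2:2]1`. The step drawn here, read from left to right, is a 1,3-dipolar cycloaddition of a nitrile oxide to an alkene. The ring takes C5, N1 and O3 from the nitrile oxide, and C2 and C7 from the alkene. C5 carries the thiophene ring, and C7 carries the amide group. Two bonds form, C5-C2 and O3-C7, while C5-N1 drops from a triple to a double bond and C2-C7 drops to a single bond.

So how high is the barrier? Before you answer, ask what you are quoting: which kind of energy, and counted from where? Here the level is ωB97M-V/def2-TZVP//B3LYP-D3(BJ)/def2-SVP in the gas phase, energies are told in electronic energy and a barrier is measured from the separated molecules, save where something else is named. The calculation finds a 9.7 kcal/mol barrier in electronic energy above the separated molecules at ωB97M-V/def2-TZVP//B3LYP-D3(BJ)/def2-SVP in the gas phase.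

Now walk through the kinds of energy, one at a time. What does zero-point energy do? With it you have a 10.8 kcal/mol barrier in electronic energy with zero-point energy above the separated molecules at ωB97M-V/def2-TZVP//B3LYP-D3(BJ)/def2-SVP in the gas phase. And enthalpy? Here you read a 10.2 kcal/mol barrier in enthalpy above the separated molecules at ωB97M-V/def2-TZVP//B3LYP-D3(BJ)/def2-SVP in the gas phase. Then comes free energy, where you meet a 22.8 kcal/mol barrier in free energy (harmonic, 1 atm) above the separated molecules at ωB97M-V/def2-TZVP//B3LYP-D3(BJ)/def2-SVP in the gas phase.

Free energy also leaves you a choice in how to treat the soft vibrations. Grimme's treatment gives each vibration an entropy between that of a harmonic oscillator and that of a free rotor, nearer the rotor the softer the vibration, while zero-point energy and enthalpy stay harmonic. This treatment yields a 24.1 kcal/mol barrier in free energy (low modes after Grimme, 1 atm) above the separated molecules at ωB97M-V/def2-TZVP//B3LYP-D3(BJ)/def2-SVP in the gas phase.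

And the standard state? For the harmonic treatment you now have a 20.9 kcal/mol barrier in free energy (harmonic, 1 M) above the separated molecules at ωB97M-V/def2-TZVP//B3LYP-D3(BJ)/def2-SVP in the gas phase. For Grimme's treatment the calculation has a 22.2 kcal/mol barrier in free energy (low modes after Grimme, 1 M) above the separated molecules at ωB97M-V/def2-TZVP//B3LYP-D3(BJ)/def2-SVP in the gas phase.

From where have you been counting? So far, every value starts from the separated molecules. The two partners also offer you a second starting point, the complex that they form. From there you find a 19.4 kcal/mol barrier in electronic energy above the complex of the two partners at ωB97M-V/def2-TZVP//B3LYP-D3(BJ)/def2-SVP in the gas phase. Take the free energy you met last, and this zero gives a 19.7 kcal/mol barrier in free energy (low modes after Grimme, 1 M) above the complex of the two partners at ωB97M-V/def2-TZVP//B3LYP-D3(BJ)/def2-SVP in the gas phase.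

Where does the step lead? It shows a reaction energy that comes to -44.8 kcal/mol in electronic energy between the minima at the two ends of the path at ωB97M-V/def2-TZVP//B3LYP-D3(BJ)/def2-SVP in the gas phase. It also shows a reaction energy that comes to -35.1 kcal/mol in electronic energy between the minima at the two ends of the path at B3LYP-D3(BJ)/def2-SVP in the gas phase.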